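Both paths start from the same two molecules and end in the same kind of ring. One molecule is `C[C:8]#[N+:7][CH2-:4]`: N7 stands between C8, which carries a methyl group, and the methylene end C4. The other is `C[C:1](C)=[CH:2]C(F)F`: a double bond joins C1, which carries two methyl groups, to C2, which carries a hydrogen and the difluoromethyl group. However the two meet, C8 and C4 each take one carbon of that double bond. Two new carbon-carbon bonds form, C1-C2 drops to a single bond, C8-N7 drops from a triple to a double bond, and a five-membered ring closes through C8, N7, C4 and the two former double-bond carbons.

Where, then, is the fork? It lies in which end of the one molecule meets which end of the other. On the path named methyl-bearing carbon at unsubstituted carbon, the reaction runs `C[C:8]#[N+:7][CH2-:4].C[C:1](C)=[CH:2]C(F)F>>C[C:8]1=[N:7][CH2:4][C:1](C)(C)[C@H:2]1C(F)F`. Here C8-C2 forms and C4-C1 forms, and the product is `C[C:8]1=[N:7][CH2:4][C:1](C)(C)[C@H:2]1C(F)F`, with the difluoromethyl-bearing C2 bonded to C8. On the path named methyl-bearing carbon at substituted carbon, the reaction runs `C[C:8]#[N+:7][CH2-:4].C[C:1](C)=[CH:2]C(F)F>>C[C:8]1=[N:7][CH2:4][C@H:2](C(F)F)[C:1]1(C)C`. Here C8-C1 forms and C4-C2 forms, and the product is `C[C:8]1=[N:7][CH2:4][C@H:2](C(F)F)[C:1]1(C)C`, with the two methyl groups of C1 now next to C8.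

Three things stay open. How far have the new bonds come at each transition state? How high does each barrier stand above the two starting molecules? And in what do the two transition states differ?

Take the bonds on the path with C8-C2 and C4-C1. As a convention for all that comes, bond orders are Wiberg bond orders in the IAO basis and charges are IAO charges, at B3LYP-D3(BJ)/def2-SVP. On this path, C8-C2 stands at 21% of its change in bond order at the transition state of the methyl-bearing carbon at unsubstituted carbon path, and C4-C1 stands at 23% of its change in bond order. Setting the two new bonds against each other, at the transition state of the methyl-bearing carbon at unsubstituted carbon path, C4-C1 and C8-C2 are about equally far along.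

The rival path poses the same question for its own pair of bonds. There, C8-C1 stands at 24% of its change in bond order at the transition state of the methyl-bearing carbon at substituted carbon path, and C4-C2 stands at 21% of its change in bond order. Side by side, C8-C1 and C4-C2 are about equally far along at the transition state of the methyl-bearing carbon at substituted carbon path.

Where do these saddle points stand on the way from the two molecules to the ring? In the calculation, the transition state is early in both paths.

Now the heights, counted from one common start for both paths. For all energies to come, unless the sentence names something else, read every energy as electronic energy at ωB97M-V/def2-TZVP on geometries from B3LYP-D3(BJ)/def2-SVP in the gas phase and every barrier as measured from the separated molecules. For the two saddle points, the barrier in electronic energy above the separated molecules at ωB97M-V/def2-TZVP//B3LYP-D3(BJ)/def2-SVP in the gas phase on the methyl-bearing carbon at substituted carbon path, 5.8 kcal/mol, and that on the methyl-bearing carbon at unsubstituted carbon path, 6.2 kcal/mol, are about the same.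

How wide is the gap between them? Computed directly, the barrier in electronic energy above the separated molecules at ωB97M-V/def2-TZVP//B3LYP-D3(BJ)/def2-SVP in the gas phase of the methyl-bearing carbon at unsubstituted carbon path and that of the methyl-bearing carbon at substituted carbon path lie 0.4 kcal/mol apart, which counts as about the same. On the verdict, the methyl-bearing carbon at substituted carbon path and the methyl-bearing carbon at unsubstituted carbon path lie too close to name a winner.

What of the far end of each path, the two finished rings? As for these, the reaction energy in electronic energy between the separate, relaxed molecules of the two sides at ωB97M-V/def2-TZVP//B3LYP-D3(BJ)/def2-SVP in the gas phase on the methyl-bearing carbon at substituted carbon path, -77.0 kcal/mol, and that on the methyl-bearing carbon at unsubstituted carbon path, -77.3 kcal/mol, are about the same.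

In what do the two transition states differ atom by atom? The two atoms to look at are the ends of the molecule that brings N7. At the carbon with the methyl group, the charge on C8 at the transition state of the methyl-bearing carbon at substituted carbon path, 0.05 e, is more negative than that at the transition state of the methyl-bearing carbon at unsubstituted carbon path, 0.08 e. At the methylene end, the charge on C4 at the transition state of the methyl-bearing carbon at unsubstituted carbon path, -0.27 e, is more negative than that at the transition state of the methyl-bearing carbon at substituted carbon path, -0.24 e.

One question remains: how do the two barriers stand at the level that supplied the geometries? Here, the barrier in electronic energy above the separated molecules at B3LYP-D3(BJ)/def2-SVP in the gas phase on the methyl-bearing carbon at unsubstituted carbon path, 1.2 kcal/mol, is lower than that on the methyl-bearing carbon at substituted carbon path, 2.4 kcal/mol.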